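Start at the reactant end of the path, where every bond is still as drawn on the left of the arrow: `CC(C)(C)[C:10]1=[C:6](C(F)(F)F)[C:8](=[O:1])[C:9](=[O:7])[O:3]1>>CC(C)(C)[C:10]([C:6](C(F)(F)F)=[C:8]=[O:1])=[O:3].[C-:9]#[O+:7]`. The step drawn here, read from left to right, is a loss of carbon monoxide from a furan-2,3-dione to an alpha-oxoketene.

The reactant on its own, for reference: `CC(C)(C)[C:10]1=[C:6](C(F)(F)F)[C:8](=[O:1])[C:9](=[O:7])[O:3]1`. Walk round its ring: O3 is bonded to C10, C10 to C6 by a double bond, C6 to C8, C8 to C9, and C9 back to O3. That makes a five-membered ring of four carbons and one oxygen. Two neighbouring ring carbons are carbonyl carbons: C8 holds O1 by a double bond, and C9 holds O7 by a double bond. C9 is bonded to the ring oxygen O3 and to C8, and it carries nothing else beyond O7. C10 bears a tert-butyl group, and C6, next to it, bears a trifluoromethyl group. C6 is also the neighbour of C8, so the trifluoromethyl group stands one bond away from the ketone carbon of the ring.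

The right side of the arrow has two molecules: `CC(C)(C)[C:10]([C:6](C(F)(F)F)=[C:8]=[O:1])=[O:3]` and `[C-:9]#[O+:7]`. The ring is gone, and the carbon monoxide holds C9 and O7, drawn with a formal minus on C9 and a formal plus on O7.

Now the bonds, one at a time. O3-C9 breaks. C9-C8 breaks. Those are the two breaking bonds, both of them at C9, and nothing new forms between atoms that were apart. C9-O7 rises to a triple bond. O3-C10 rises to a double bond, which turns O3 into the ketone oxygen on C10, right beside the tert-butyl group. C6-C10 drops to a single bond. C8-C6 rises to a double bond. C8-O1 is drawn double on both sides of the arrow. The open-chain product therefore has C6 in the middle, bearing the trifluoromethyl group and joined to the ketone carbon C10 on one side and to the ketene carbon C8 on the other, with O1 at the end of that chain.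

Counted from the minimum at the reactant end of the path, the energies are electronic, at B3LYP-D3(BJ)/def2-SVP in the gas phase; how far a bond has come is measured by the share made of its change in Wiberg bond order from end to end of the path. This step's barrier is 33.4 kcal/mol and its reaction energy +19.4 kcal/mol. At the saddle point O3-C9 measures 2.11 Å (bond order 0.20) and C9-C8 measures 2.15 Å (bond order 0.30). On the mean the two breaking bonds have come 72% of their way at the saddle point; the 158 steps of its class computed alike show a median of 69%, eight of ten between 65% and 74%: this step lies inside that span. Cut in two at their median reaction energy, +18.8 kcal/mol, these steps part so: the less uphill half has its saddle points at a median of 67%, the other half at 72%: in this class the bonds have come less far at the saddle points of the less uphill steps; this step is of the more uphill half. The 87 classes computed alike, cut in three by their median reaction energies: in the most downhill third (-107.9 kcal/mol to -31.5 kcal/mol) the classes' saddle points lie at a median of 27%, in the middle third at 39%, in the third at the uphill end (-9.5 kcal/mol to +39.7 kcal/mol) at 51%; this step's class, at +18.8 kcal/mol, is of the last third; for related steps textbooks know this direction, the more downhill the earlier the saddle point, as the Hammond postulate. Of every 100 steps of this step's class 78 have the bond in O3-C9's place further along at the saddle point, 0 the one in C9-C8's place, and in 22 the two are level or no call can be made; for this step no call can be made. B3LYP-D3(BJ)/def2-SVP puts this step's reaction energy too high: on the same geometries ωB97M-V/def2-TZVP gives +12.4 kcal/mol. At ωB97M-V/def2-TZVP the median reaction energy for this step's class would be about +12 kcal/mol in place of +18.8 kcal/mol.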